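Start with what is drawn. The reaction is `N#CC[N:8]=[N+:5]=[N-:9].COB(OC)[CH:7]=[CH2:3]>>COB(OC)[C@H:7]1[N:8](CC#N)[N:5]=[N:9][CH2:3]1`, and partner A is `N#CC[N:8]=[N+:5]=[N-:9]`, which bears N5, N8 and N9, and partner B is `[CH2:3]=[CH:7]B(OC)OC`, which bears C3 and C7. N8 carries the cyanomethyl group, N5 is the central nitrogen of the azide unit, and N9 is its free end. On the other side, C7 carries the boron atom with its two methoxy groups, while C3 is an unsubstituted methylene end.

Which bonds have to change? N8-C7 forms and N9-C3 forms, which closes a five-membered ring in the product. C7-C3 drops to a single bond, and so does N8-N5. The reacting atoms make a ring of five atoms at the saddle point.

What would one expect from the structures alone? The forecaster reasoned that the empty orbital on boron should pull electron density out of the double bond and make the methylene carbon the electrophilic position. It mistook the free end of the azide for the nucleophilic one, which is in fact the substituted nitrogen, N8. The bond from the free end to the methylene carbon was therefore expected to be further along and shorter at the saddle point. The forecaster thought that the cyanomethyl group would hold the other bond back. For the barrier, the forecaster judged alkyl azides to be sluggish, and it thought that the boron group would compensate in part.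

How long are the two forming bonds at the saddle point? In the optimised structure, N9-C3 at the transition state, 2.10 Å, is shorter than N8-C7, 2.19 Å. On the methylene side, the blind forecast of 2.15 Å for N9-C3 at the transition state is 0.05 Å longer than the calculated value and counts as a hit. The forecast of 2.35 Å for N8-C7 is 0.16 Å longer than the calculated value.

How far has each bond come? A convention is needed: by bond order is meant the Wiberg bond order in the IAO basis, by charge the IAO charge, at B3LYP-D3(BJ)/def2-SVP. Counted this way, N9-C3 has covered 39% of the way to its product bond order at the transition state, and N8-C7 has covered 30% of the way to its product bond order. As to which of the two is ahead, the blind forecast that N9-C3 would be further along than N8-C7 at the transition state has the numbers leaning in its favour: they put N9-C3 ahead, though not by enough on every measure for a firm call.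

Where between the two ends does the saddle point lie? On average the two forming bonds have made 35% of their change in bond order on average at the transition state, and this is an early transition state. As for the course of the step, the path runs in one stage.

How high is the climb? One convention comes with the energies: unless something else is named, an energy here is an electronic energy at B3LYP-D3(BJ)/def2-TZVP on geometries from B3LYP-D3(BJ)/def2-SVP in the gas phase, and a barrier is counted from the complex of the two partners. The calculation finds a barrier of 18.2 kcal/mol in electronic energy above the complex of the two partners at B3LYP-D3(BJ)/def2-TZVP//B3LYP-D3(BJ)/def2-SVP in the gas phase. The blind forecast of 20.0 kcal/mol for the barrier in electronic energy above the complex of the two partners at B3LYP-D3(BJ)/def2-TZVP//B3LYP-D3(BJ)/def2-SVP in the gas phase lies 1.8 kcal/mol over the calculated value and counts as a hit.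

Where does the step end? The ring closure comes with a -16.2 kcal/mol reaction energy in electronic energy between the minima at the two ends of the path at B3LYP-D3(BJ)/def2-TZVP//B3LYP-D3(BJ)/def2-SVP in the gas phase. For steps much like this one the more reliable ωB97M-V/def2-TZVP puts the reaction energy about 10 kcal/mol lower than B3LYP-D3(BJ)/def2-TZVP does, which would make it about -26 kcal/mol for this step.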